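The bonds to be made and broken are read from `C/[CH:4]=[CH:3]/[CH:1]=[CH:7]\[C:8](c1ncco1)=[C:2]=O>>C[C@H:4]1[CH:3]=[CH:1][CH:7]=[C:8](c2ncco2)[C:2]1=O`: C2-C4 forms, and no bond breaks. The step drawn here, read from left to right, is a six-electron ring closure of a dienylketene to a cyclohexa-2,4-dienone. The reactant `C/[CH:4]=[CH:3]/[CH:1]=[CH:7]\[C:8](=[C:2]=O)c1ncco1` is an open chain of carbons running C4, C3, C1, C7, C8, C2, and the oxygen of the ketene unit stands on C2. C2 is the ketene carbon, double-bonded to both C8 and that oxygen. C8 carries an oxazole ring, attached through the ring carbon that stands between nitrogen and oxygen. C4 carries a methyl group and one hydrogen, while C3, C1 and C7 carry one hydrogen each. Along the chain, C3-C4 drops to a single bond, C1-C3 rises to a double bond, C7-C1 drops to a single bond, C8-C7 rises to a double bond, and C2-C8 drops to a single bond. The product `C[C@H:4]1[CH:3]=[CH:1][CH:7]=[C:8](c2ncco2)[C:2]1=O` has a new six-membered carbon ring, closed by C2-C4. In it C2 is a ketone carbon, and C4 is a stereocentre bearing the methyl group and the hydrogen. Both barriers are electronic energies in the gas phase, counted from the reactant at its lowest located minimum, on geometries from B3LYP-D3(BJ)/def2-SVP. -2.6 kcal/mol: by so much this step's barrier moves from B3LYP/def2-SVP, 10.3 kcal/mol, to B3LYP-D3(BJ)/def2-SVP, 7.7 kcal/mol. That move has a median of -2.0 kcal/mol in its class (115 steps computed alike) and runs from -3.6 kcal/mol to -1.0 kcal/mol in eight of ten: this step lies inside that span. For a next step of this class computed alike, add the class's median to its barrier at B3LYP/def2-SVP and allow 1.6 kcal/mol either way for the barrier at B3LYP-D3(BJ)/def2-SVP: the sum lay that near in eight of ten or more of the steps counted. This step's own barriers, 10.3 kcal/mol at B3LYP/def2-SVP and 7.7 kcal/mol at B3LYP-D3(BJ)/def2-SVP, differ by 2.6 kcal/mol; with the median added the sum reads 8.3 kcal/mol and misses by 0.6 kcal/mol: within the allowance. This step is one of the 115 steps counted.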